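Notes to self on the ring opening of `N1[C@@H:2]2[CH:5]=[CH:3][CH2:7][C@H:6]12`. Reading the drawing: C2 and C6 are the two carbons shared by a three-membered ring that holds the nitrogen and a five-membered carbon ring. C2 has the C5-C3 double bond next to it. C6 has the methylene carbon C7 next to it, and C7 bears H7. The product `N1[CH:2]=[CH:5][CH:3]=[CH:7][CH2:6]1` is a single six-membered ring with the nitrogen in it.

What must happen to get there? C2-C6, the bond shared by both rings, breaks. C7-H7 breaks and C6-H7 forms, so the hydrogen moves over to the neighbouring carbon. C7-C3 rises to a double bond, C3-C5 drops to a single bond, and C5-C2 rises to a double bond. All of this is one step. At the saddle point the reacting atoms form a ring of six atoms. The saddle point and the minima on both sides were optimised at B3LYP-D3(BJ)/def2-SVP; the other levels are single points on those structures.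

Questions I want answered for later. How high is the barrier? How far does its value differ from one level to another? What does the dispersion term do to it?

Convention for everything below: energies are given in electronic energy at B3LYP-D3(BJ)/def2-SVP in the gas phase, unless something else is named, and a barrier is counted from the minimum at the reactant end of the path.

Shifts come before the absolute values. On the dispersion term: at B3LYP-D3(BJ)/def2-SVP, in electronic energy, the D3(BJ) dispersion term moves the barrier, counted from the minimum at the reactant end of the path, by 0.3 kcal/mol, which counts as about the same. For the other level, going from B3LYP-D3(BJ)/def2-SVP to M06-2X/def2-TZVP//B3LYP-D3(BJ)/def2-SVP, in electronic energy in the gas phase, raises the barrier, counted from the minimum at the reactant end of the path, by 6.7 kcal/mol.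

Now the barriers themselves: the barrier in electronic energy above the minimum at the reactant end of the path in the gas phase, always with the saddle point and the minima on both sides as optimised at B3LYP-D3(BJ)/def2-SVP, comes to 52.9 kcal/mol at B3LYP-D3(BJ)/def2-SVP, 53.1 kcal/mol at B3LYP/def2-SVP and 59.5 kcal/mol at M06-2X/def2-TZVP.

The reaction energies get their own paragraph, same order of levels. The geometry's own level yields a -19.5 kcal/mol reaction energy in electronic energy between the minima at the two ends of the path at B3LYP-D3(BJ)/def2-SVP in the gas phase. With the dispersion term left off comes a -19.3 kcal/mol reaction energy in electronic energy between the minima at the two ends of the path at B3LYP/def2-SVP//B3LYP-D3(BJ)/def2-SVP in the gas phase. The remaining single point has a -12.6 kcal/mol reaction energy in electronic energy between the minima at the two ends of the path at M06-2X/def2-TZVP//B3LYP-D3(BJ)/def2-SVP in the gas phase.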